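How high is the barrier for this reaction, and what exactly does "the barrier" mean?

Let us start with the drawing, `N#C[C:3]([CH:6]=[CH2:7])=[CH2:5].CC(=O)[C:2]#[CH:9]>>CC(=O)[C:2]1=[CH:9][CH2:7][CH:6]=[C:3](C#N)[CH2:5]1`. In `[CH2:7]=[CH:6][C:3](=[CH2:5])C#N` a cyano group sits on C3, and C3 also carries the methylene end C5 and the link to C6, whose neighbour is the methylene end C7. In `[CH:9]#[C:2]C(C)=O` an acetyl group sits on C2, and the other alkyne carbon, C9, carries only a hydrogen. Two bonds form, C7-C9 and C5-C2. C3-C5 and C7-C6 each drop to a single bond, C6-C3 rises to a double bond, and C9-C2 goes from a triple to a double bond. The product holds a six-membered ring.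

The step drawn here, read from left to right, is a Diels-Alder reaction with an alkyne as the dienophile.

Turning an acyl group about its bond to the alkyne carbon can give more than one saddle point, and only one of them is given here, so its barrier is not shown to be the lowest; in a check of twelve reactions of ester and ketone alkynes (b3lyp-d3bj with def2-svp, three starts each, one group turned) two or three were found, the next about as high as the lowest on ten.

Now think about what a forecaster might make of these structures alone. The forecaster reasoned that the acetyl group would make the alkyne electron-poor. It thought that the cyano group would make the diene electron-poor too, which should widen the frontier orbital gap and place the barrier above that of an ideal pairing. The forecaster assumed that the linear alkyne carbons must bend, which should add to the barrier. On the energy released, the forecaster reasoned that turning an alkyne pi bond and a diene pi bond into two single bonds should release energy. It thought that the weakness of the alkyne pi bond would make the release greater than with an alkene partner.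

One saddle point can be quoted with several correct numbers, and we will take them one at a time. To begin, energies are given in electronic energy at ωB97M-V/def2-TZVP//B3LYP-D3(BJ)/def2-SVP in the gas phase and a barrier is counted from the separated molecules, unless something else is named. The saddle point lies at a barrier of 16.7 kcal/mol above the separated molecules, in electronic energy at ωB97M-V/def2-TZVP//B3LYP-D3(BJ)/def2-SVP in the gas phase. The blind forecast of 24.0 kcal/mol for the barrier in electronic energy above the separated molecules at ωB97M-V/def2-TZVP//B3LYP-D3(BJ)/def2-SVP in the gas phase came out 7.3 kcal/mol too high.

Keep the same saddle point and change the kind of energy. The zero-point correction gives a barrier of 17.8 kcal/mol above the separated molecules, in electronic energy with zero-point energy at ωB97M-V/def2-TZVP//B3LYP-D3(BJ)/def2-SVP in the gas phase. Enthalpy gives a barrier of 17.3 kcal/mol above the separated molecules, in enthalpy at ωB97M-V/def2-TZVP//B3LYP-D3(BJ)/def2-SVP in the gas phase. Next comes a barrier of 30.3 kcal/mol above the separated molecules, in free energy (harmonic, 1 atm) at ωB97M-V/def2-TZVP//B3LYP-D3(BJ)/def2-SVP in the gas phase. The treatment of the low modes then yields a barrier of 31.1 kcal/mol above the separated molecules, in free energy (low modes after Grimme, 1 atm) at ωB97M-V/def2-TZVP//B3LYP-D3(BJ)/def2-SVP in the gas phase.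

One choice remains. A standard state is the reference pressure or concentration at which each species is counted when a free energy is quoted, and for dissolved molecules it is a concentration. The harmonic treatment now shows a barrier of 28.4 kcal/mol above the separated molecules, in free energy (harmonic, 1 M) at ωB97M-V/def2-TZVP//B3LYP-D3(BJ)/def2-SVP in the gas phase. The low-mode treatment shows a barrier of 29.2 kcal/mol above the separated molecules, in free energy (low modes after Grimme, 1 M) at ωB97M-V/def2-TZVP//B3LYP-D3(BJ)/def2-SVP in the gas phase.

Now return to electronic energy, keep the geometries, and change the method instead. With the saddle point and the minima on both sides kept as optimised at B3LYP-D3(BJ)/def2-SVP, the barrier in electronic energy above the separated molecules in the gas phase comes to 11.0 kcal/mol at B3LYP-D3(BJ)/def2-SVP, 13.4 kcal/mol at B3LYP-D3(BJ)/def2-TZVP, 16.2 kcal/mol at M06-2X/def2-TZVP, 9.3 kcal/mol at PBE0-D3(BJ)/def2-SVP and 16.7 kcal/mol at ωB97M-V/def2-TZVP. Each shift is counted from the method that produced the geometries. In electronic energy in the gas phase, the change from B3LYP-D3(BJ)/def2-SVP to B3LYP-D3(BJ)/def2-TZVP//B3LYP-D3(BJ)/def2-SVP raises the barrier, counted from the separated molecules, by 2.4 kcal/mol. Next, in electronic energy in the gas phase, the change from B3LYP-D3(BJ)/def2-SVP to M06-2X/def2-TZVP//B3LYP-D3(BJ)/def2-SVP raises the barrier, counted from the separated molecules, by 5.2 kcal/mol. Finally, in electronic energy in the gas phase, the change from B3LYP-D3(BJ)/def2-SVP to PBE0-D3(BJ)/def2-SVP//B3LYP-D3(BJ)/def2-SVP lowers the barrier, counted from the separated molecules, by 1.7 kcal/mol.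

Last, look at where the step leads. The path ends with a reaction energy that comes to -65.3 kcal/mol between the minima at the two ends of the path, in electronic energy at ωB97M-V/def2-TZVP//B3LYP-D3(BJ)/def2-SVP in the gas phase. The geometry's method has a reaction energy that comes to -67.1 kcal/mol between the minima at the two ends of the path, in electronic energy at B3LYP-D3(BJ)/def2-SVP in the gas phase. The two sides show a reaction energy that comes to -70.0 kcal/mol between the separate, relaxed molecules of the two sides, in electronic energy at ωB97M-V/def2-TZVP//B3LYP-D3(BJ)/def2-SVP in the gas phase. The blind forecast of -50.0 kcal/mol for the reaction energy in electronic energy between the separate, relaxed molecules of the two sides at ωB97M-V/def2-TZVP//B3LYP-D3(BJ)/def2-SVP in the gas phase came out 20.0 kcal/mol too high.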